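`[CH2:8]=[CH:5][CH:2]=[CH2:7].C/[N:4]=[CH:1]/C1CC1`

Both reactions start from the same diene, `[CH2:8]=[CH:5][CH:2]=[CH2:7]`, and both bring it together with a carbon-nitrogen double bond that has a methyl group on N4 and one hydrogen on C1. The diene's end carbons do the bonding in each case: C8 goes to C1 and C7 goes to N4. The drawing for the cyclopropyl member is `[CH2:8]=[CH:5][CH:2]=[CH2:7].C/[N:4]=[CH:1]/C1CC1>>C[N:4]1[CH2:7][CH:2]=[CH:5][CH2:8][C@@H:1]1C1CC1`, and the drawing for the 1,3-dioxolan-2-yl member is `[CH2:8]=[CH:5][CH:2]=[CH2:7].C/[N:4]=[CH:1]/C1OCCO1>>C[N:4]1[CH2:7][CH:2]=[CH:5][CH2:8][C@@H:1]1C1OCCO1`. Two bonds form, C8-C1 and C7-N4. The product is a six-membered ring. In the drawn product C5-C2 rises to a double bond, C8-C5 drops to a single bond, C2-C7 drops to a single bond, and C1-N4 drops to a single bond.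

The one thing that differs is the group on C1: a three-membered carbon ring in the cyclopropyl member, and a five-membered ring with two oxygens in the 1,3-dioxolan-2-yl member, joined through the carbon between those oxygens. C1 gains a bond in the reaction, and the group stands right on it. N4 sits next to C1. Three things are open. What does the swap do to the barrier? How long is each new bond at the transition state? How far has each one come by then?

The setting, unless another is named: electronic energy, ωB97M-V/def2-TZVP//B3LYP-D3(BJ)/def2-SVP, the gas phase, with a barrier measured from the separated molecules. In the calculation, from the 1,3-dioxolan-2-yl member to the cyclopropyl member the barrier in electronic energy above the separated molecules at ωB97M-V/def2-TZVP//B3LYP-D3(BJ)/def2-SVP in the gas phase goes up by 3.6 kcal/mol, from 21.6 kcal/mol to 25.2 kcal/mol. Read at the level of the geometries, the barrier in electronic energy above the separated molecules at B3LYP-D3(BJ)/def2-SVP in the gas phase for the 1,3-dioxolan-2-yl member, 13.6 kcal/mol, is lower than that for the cyclopropyl member, 19.1 kcal/mol.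

The group stands on C1. The next thing to look at is the bond that closes there, C8-C1. In the optimised structures, C8-C1 at the transition state of the cyclopropyl member, 2.65 Å, is longer than that bond at the transition state of the 1,3-dioxolan-2-yl member, 2.28 Å. Bond orders are Wiberg bond orders in the IAO basis, at B3LYP-D3(BJ)/def2-SVP. On that count, the share of its change in bond order that C8-C1 has made at the transition state of the cyclopropyl member, 22%, is smaller than that at the transition state of the 1,3-dioxolan-2-yl member, 34%.

Now the other new bond, C7-N4, which closes on the neighbour of C1. At N4, C7-N4 at the transition state of the cyclopropyl member, 1.82 Å, is shorter than that bond at the transition state of the 1,3-dioxolan-2-yl member, 2.05 Å, and the share of its change in bond order that C7-N4 has made at the transition state of the cyclopropyl member, 55%, is larger than that at the transition state of the 1,3-dioxolan-2-yl member, 42%. Within the cyclopropyl member, at the transition state of the cyclopropyl member, C8-C1 is less advanced than C7-N4.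

How far along the path do the two transition states stand? The transition state is early in both members. Where does each reaction end, with the ring closed? The reaction energy in electronic energy between the separate, relaxed molecules of the two sides at ωB97M-V/def2-TZVP//B3LYP-D3(BJ)/def2-SVP in the gas phase for the 1,3-dioxolan-2-yl member, -35.5 kcal/mol, is lower than that for the cyclopropyl member, -32.5 kcal/mol.

Does the C8-C1 distance at the transition state go along with the barrier here?

In this pair the lower barrier in electronic energy above the separated molecules at ωB97M-V/def2-TZVP//B3LYP-D3(BJ)/def2-SVP in the gas phase goes with the shorter C8-C1 distance at the transition state.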